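The bonds that have to be made and broken in `CC[S:1]([CH2:4][CH3:7])=[N:2]C(=O)c1ccco1>>[CH2:7]=[CH2:4].CC[S:1][NH:2]C(=O)c1ccco1` are H7-N2, which forms, and H7-C7 and C4-S1, which break. The step drawn here, read from left to right, is a syn elimination of a sulfilimine over five centres, the nitrogen taking the beta hydrogen, giving an alkene and a sulfenamide. The reactant `CC[S:1]([CH2:4][CH3:7])=[N:2]C(=O)c1ccco1` has a sulfur atom, S1, that carries two ethyl groups and is drawn with a double bond to N2. One of these ethyl groups is the reacting one: its methylene carbon C4 is bonded to S1, and its methyl carbon C7 bears H7, the hydrogen that passes to N2. Besides S1, N2 carries one substituent, an acyl group, whose carbonyl carbon is joined to a five-membered furan ring at the ring carbon next to the ring oxygen. N2 bears no hydrogen in the reactant. In the alkene `[CH2:7]=[CH2:4]`, ethene, C7-C4 rises to a double bond. In the sulfenamide `CC[S:1][NH:2]C(=O)c1ccco1`, N2 bears the former H7 and the acyl group, S1 bears one ethyl group, and the sulfur-nitrogen link is drawn single.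

Geometries from B3LYP-D3(BJ)/def2-SVP; on them electronic energies in the gas phase, barriers from the reactant at its lowest located minimum. The barrier of this step: 24.0 kcal/mol at B3LYP/def2-SVP; 23.9 kcal/mol at B3LYP-D3(BJ)/def2-SVP; the move, -0.1 kcal/mol. Of its class 95 steps are computed alike: for them that move has a median of 0.0 kcal/mol, and eight of ten lie between -0.8 kcal/mol and +0.8 kcal/mol: this step lies inside that span. A small median move, 0.0 kcal/mol: the allowance is what to mind; what carries over to a next step computed alike is the barrier at B3LYP/def2-SVP plus the class's median, with an allowance of 0.8 kcal/mol, as an estimate of the barrier at B3LYP-D3(BJ)/def2-SVP: eight of ten or more of the steps counted came within the allowance. With nothing added this step's barriers at B3LYP/def2-SVP and at B3LYP-D3(BJ)/def2-SVP lie 0.1 kcal/mol apart; adding the median gives 24.0 kcal/mol and leaves 0.1 kcal/mol: within the allowance. This step is one of the 95 steps counted. With the geometries unchanged, a better level, ωB97M-V/def2-TZVP, gives this step a barrier of 35.5 kcal/mol.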